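The forecaster thought first of the triple bond and the two groups on it. It reasoned that the ester group and the trifluoromethyl group would both drain electrons from that bond. Let us write on the board what it was looking at: `C/[CH:2]=[S+:5]/[O-:4].COC(=O)[C:1]#[C:7]C(F)(F)F>>COC(=O)[C:1]1=[C:7](C(F)(F)F)[O:4][S:5][C@H:2]1C`. As drawn, from left to right, this step is a 1,3-dipolar cycloaddition of a sulfine (a thiocarbonyl oxide) to an alkyne. Partner A is `C/[CH:2]=[S+:5]/[O-:4]`, which bears C2, O4 and S5, and partner B is `COC(=O)[C:1]#[C:7]C(F)(F)F`, which bears C1 and C7.

We read the drawing from left to right. C2 carries a methyl group and is bonded to S5, and S5 carries O4, with the negative charge drawn on O4 and the positive charge on S5. C1 carries the ester group and C7 carries the trifluoromethyl group. Two bonds form, C2-C1 and O4-C7, and a five-membered ring closes in which S5 and O4 stand side by side. C2-S5 is drawn double on the left and single on the right, and C1-C7 is drawn triple on the left and double on the right.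

Now we follow the forecaster toward its figures. The forecaster reasoned that a reactive dipole and a well activated alkyne should meet easily. It thought the alkyne carbons would have to bend, and that this should slow the addition. The forecaster judged the barrier by balancing those two thoughts. The forecaster reasoned that C2 would be the softer end of the dipole and would engage first. It thought that the trifluoromethyl group would make C7 a good acceptor for O4. It expected C2-C1 to be shorter than O4-C7 at the transition state. The forecaster pictured bonds only partly formed on an alkyne already bent, and it concluded that the transition state should be central.

We turn to the saddle point itself and begin with its geometry. On the carbon side the saddle point has a C2-C1 distance of 2.44 Å at the transition state. The forecast of 2.20 Å for C2-C1 was 0.24 Å too short. On the oxygen side the optimised structure carries an O4-C7 distance of 1.91 Å. The forecast of 2.35 Å for O4-C7 was 0.44 Å too long. Beside those two we write the ring's own distances, a C2-C1 distance of 1.52 Å at the product end of the path and an O4-C7 distance of 1.34 Å.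

Bond orders and charges go up on the board next. By bond order is meant the Wiberg bond order in the IAO basis, by charge the IAO charge, at B3LYP-D3(BJ)/def2-SVP. The two new bonds stand at C2-C1 with a bond order of 0.24 at the transition state and O4-C7 with a bond order of 0.41. The bonds that the drawing already has stand at C2-S5 with a bond order of 1.43, C1-C7 with a bond order of 2.34 and S5-O4 with a bond order of 1.10. C2-C1 has made 23% of its change in bond order, and O4-C7 has made 35% of its change in bond order. The forecast that C2 would engage first, with C2-C1 shorter than O4-C7, does not hold. The two forming bonds have made 29% of their change in bond order on average. And the place of the saddle point along the path? The blind forecast that the transition state would be central does not hold: the transition state is early.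

Now the atoms, each at both points of the path. On partner A we write -0.79 e on O4 at the reactant end of the path and -0.64 e on O4 at the transition state. Its carbon end has -0.35 e on C2 at the reactant end of the path and -0.24 e on C2 at the transition state. At the ester end of partner B stand -0.05 e on C1 at the reactant end of the path and -0.13 e on C1 at the transition state. At its other end stand -0.02 e on C7 at the reactant end of the path and 0.02 e on C7 at the transition state.

Which orbitals face each other across the two partners? We put up the HOMO of partner A at -6.7 eV at B3LYP-D3(BJ)/def2-SVP and the LUMO of partner B at -2.1 eV at B3LYP-D3(BJ)/def2-SVP. The other pairing has the HOMO of partner B at -8.4 eV at B3LYP-D3(BJ)/def2-SVP and the LUMO of partner A at -2.0 eV at B3LYP-D3(BJ)/def2-SVP. The gap from the HOMO of partner A to the LUMO of partner B at B3LYP-D3(BJ)/def2-SVP, 4.6 eV, is smaller than the gap from the HOMO of partner B to the LUMO of partner A at B3LYP-D3(BJ)/def2-SVP, 6.4 eV.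

Energies come next. The level is ωB97M-V/def2-TZVP//B3LYP-D3(BJ)/def2-SVP in the gas phase and the energies are given in electronic energy with zero-point energy, unless something else is named; a barrier is counted from the separated molecules. We take the partners apart at the saddle point and ask what each one costs. The electronic distortion energy of partner B at B3LYP-D3(BJ)/def2-SVP in the gas phase, 11.2 kcal/mol, is larger than that of partner A, 9.3 kcal/mol. The 9.3 kcal/mol of electronic energy to distort partner A, the 11.2 kcal/mol of electronic energy to distort partner B and the electronic interaction energy of -17.9 kcal/mol between them add up to the barrier of 2.6 kcal/mol in electronic energy above the separated molecules at B3LYP-D3(BJ)/def2-SVP in the gas phase. The step as a whole carries a -55.5 kcal/mol reaction energy in electronic energy with zero-point energy between the separate, relaxed molecules of the two sides at ωB97M-V/def2-TZVP//B3LYP-D3(BJ)/def2-SVP in the gas phase. For the climb to the saddle point the calculation has a barrier in electronic energy with zero-point energy above the separated molecules at ωB97M-V/def2-TZVP//B3LYP-D3(BJ)/def2-SVP in the gas phase that comes to 13.6 kcal/mol. The blind forecast of 11.0 kcal/mol for the barrier in electronic energy with zero-point energy above the separated molecules at ωB97M-V/def2-TZVP//B3LYP-D3(BJ)/def2-SVP in the gas phase was 2.6 kcal/mol too low.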